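The cyclopropyl member: `O=[C:2]1[CH2:6][C@@H:8](C2CC2)[O:4]1>>O=[C:2]=[O:4].C1CC1[CH:8]=[CH2:6]`. The propyl member: `CCC[C@H:8]1[CH2:6][C:2](=O)[O:4]1>>CCC[CH:8]=[CH2:6].O=[C:2]=[O:4]`. Taken from left to right as drawn, each of the two reactions is a loss of carbon dioxide from a beta-lactone ([2+2] cycloreversion to an alkene).

The single change between the two structures: the cyclopropyl member has a cyclopropyl group on C8, and the propyl member has a straight propyl chain there. The left-hand side of each reaction is one molecule with a four-membered ring. Its ring atoms are C2, C6, C8 and O4, and C2 carries the carbonyl oxygen. The right-hand side of each reaction is two molecules: carbon dioxide, which holds C2 and O4, and an alkene, which holds C6 and C8. For both members, C6-C2 breaks and C8-O4 breaks. C6-C8 rises to a double bond, the alkene's. O4-C2 rises to a double bond, one of the two in carbon dioxide. The changed group sits on C8, an atom whose bonds change: on a ring carbon on the left-hand side, on an alkene carbon on the right-hand side.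

Structures are not part of the comparison: reactants and products are those optimised at B3LYP-D3(BJ)/def2-SVP for both levels; a difference of 1.0 kcal/mol or less is too close to call; above that, the lower reaction energy is the more negative or less positive one; neither the kind of energy nor the medium changes: each number is an electronic reaction energy in the gas phase; for both members the reaction energy is taken between the separate, relaxed molecules of the two sides, right-hand side less left-hand side.

At B3LYP-D3(BJ)/def2-SVP, -8.2 kcal/mol is computed as the reaction energy of the cyclopropyl member, -6.9 kcal/mol as that of the propyl member; the difference comes to 1.3 kcal/mol, and the lower value belongs to the cyclopropyl member.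

The cyclopropyl member has a reaction energy of -13.9 kcal/mol at B3LYP-D3(BJ)/def2-TZVP, the propyl member one of -12.1 kcal/mol: a difference of 1.8 kcal/mol, and the cyclopropyl member lies lower.

Subtracting the cyclopropyl member's reaction energy from the propyl member's gives the energy of a formal exchange: the propyl member's reaction forwards, the cyclopropyl member's backwards.

The step from B3LYP-D3(BJ)/def2-SVP to B3LYP-D3(BJ)/def2-TZVP changes the reaction energy of the cyclopropyl member by -5.7 kcal/mol and that of the propyl member by -5.2 kcal/mol; the difference between the two changes by 0.5 kcal/mol, from +1.3 kcal/mol to +1.8 kcal/mol.

From 106 reactions of this class 196 pairs were formed and counted: a reaction energy shifts by 5.7 kcal/mol in the median, a difference by 0.3 kcal/mol (sizes only); eight in ten differences change by 0.6 kcal/mol at most; a lower member can be named at B3LYP-D3(BJ)/def2-SVP in 140 pairs: at B3LYP-D3(BJ)/def2-TZVP the same member is lower in 133, the other in none, and the call is too close in 7; this pair was itself counted for the class.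

If a pair is a new one of this class, carry the difference at B3LYP-D3(BJ)/def2-SVP over unchanged; eight times out of ten the difference at B3LYP-D3(BJ)/def2-TZVP lies within 0.6 kcal/mol of that; the ranking is kept in 133 of 140 ranked pairs; one reaction energy alone shifts by 5.7 kcal/mol in the median, at least double the 0.3 kcal/mol of a difference; what is measured is the change of level, not the error of either level.

This pair: a change of 0.5 kcal/mol in the difference, within the 0.6 kcal/mol that covers eight pairs in ten; and the cyclopropyl member keeps the lower reaction energy from B3LYP-D3(BJ)/def2-SVP to B3LYP-D3(BJ)/def2-TZVP.

How often such an estimate holds was counted on some computed cases of the class; for further cases it may hold less often.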